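Notes to self on the cycloaddition `CS/[CH:1]=[CH:4]/[CH:6]=[CH2:5].C/[CH:3]=[CH:7]/C#N>>CS[C@@H:1]1[CH:4]=[CH:6][CH2:5][C@@H:3](C)[C@@H:7]1C#N`. Start with what sits where. The diene `[CH2:5]=[CH:6]/[CH:4]=[CH:1]/SC` carries a methylthio group on C1, while its other end, C5, is a plain methylene end. In between lie C4 and C6, each with one hydrogen. The alkene `C/[CH:3]=[CH:7]/C#N` has a methyl group on C3 and a cyano group on C7. In the product `CS[C@@H:1]1[CH:4]=[CH:6][CH2:5][C@@H:3](C)[C@@H:7]1C#N` the methylthio carbon C1 is joined to the cyano carbon C7, and C5 is joined to the methyl carbon C3, so a six-membered carbocycle closes.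

Bond bookkeeping from the drawings: C5-C3 forms and C1-C7 forms. C5-C6 drops to a single bond, C4-C1 drops to a single bond, C3-C7 drops to a single bond. C6-C4 rises to a double bond. At the saddle point the reacting atoms form a ring of six atoms, and the approach is endo.

The saddle point and the minima on both sides were optimised at B3LYP-D3(BJ)/def2-SVP in the gas phase. Every other level below is a single point on those structures. Questions to keep open: how high is the barrier at the geometry's own level, and what does each of the other four levels do to it?

Convention before any energy appears: energies are given in electronic energy at B3LYP-D3(BJ)/def2-SVP in the gas phase, unless something else is named, and a barrier is counted from the separated molecules.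

Shifts come ahead of the absolute values, taking the small-basis partner and then the three triple-zeta levels. For the small-basis partner, going from B3LYP-D3(BJ)/def2-SVP to PBE0-D3(BJ)/def2-SVP//B3LYP-D3(BJ)/def2-SVP, in electronic energy in the gas phase, lowers the barrier, counted from the separated molecules, by 1.9 kcal/mol. Next in line, going from B3LYP-D3(BJ)/def2-SVP to M06-2X/def2-TZVP//B3LYP-D3(BJ)/def2-SVP, in electronic energy in the gas phase, raises the barrier, counted from the separated molecules, by 6.2 kcal/mol. Then going from B3LYP-D3(BJ)/def2-SVP to ωB97M-V/def2-TZVP//B3LYP-D3(BJ)/def2-SVP, in electronic energy in the gas phase, raises the barrier, counted from the separated molecules, by 7.2 kcal/mol. Finally, going from B3LYP-D3(BJ)/def2-SVP to ωB97X-D/def2-TZVP//B3LYP-D3(BJ)/def2-SVP, in electronic energy in the gas phase, raises the barrier, counted from the separated molecules, by 8.0 kcal/mol.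

Now the barriers themselves, same order. The geometry's own level has a barrier of 11.1 kcal/mol in electronic energy above the separated molecules at B3LYP-D3(BJ)/def2-SVP in the gas phase. The single point that comes next yields a barrier of 9.1 kcal/mol in electronic energy above the separated molecules at PBE0-D3(BJ)/def2-SVP//B3LYP-D3(BJ)/def2-SVP in the gas phase. After that I note a barrier of 17.3 kcal/mol in electronic energy above the separated molecules at M06-2X/def2-TZVP//B3LYP-D3(BJ)/def2-SVP in the gas phase. The following entry is a barrier of 18.3 kcal/mol in electronic energy above the separated molecules at ωB97M-V/def2-TZVP//B3LYP-D3(BJ)/def2-SVP in the gas phase. The remaining level returns a barrier of 19.1 kcal/mol in electronic energy above the separated molecules at ωB97X-D/def2-TZVP//B3LYP-D3(BJ)/def2-SVP in the gas phase.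

Reaction energies get their own paragraph, again in that order. The starting entry is a reaction energy in electronic energy between the separate, relaxed molecules of the two sides at B3LYP-D3(BJ)/def2-SVP in the gas phase that comes to -42.0 kcal/mol. Beside it stands a reaction energy in electronic energy between the separate, relaxed molecules of the two sides at PBE0-D3(BJ)/def2-SVP//B3LYP-D3(BJ)/def2-SVP in the gas phase that comes to -51.6 kcal/mol. Then comes a reaction energy in electronic energy between the separate, relaxed molecules of the two sides at M06-2X/def2-TZVP//B3LYP-D3(BJ)/def2-SVP in the gas phase that comes to -41.5 kcal/mol. Next is a reaction energy in electronic energy between the separate, relaxed molecules of the two sides at ωB97M-V/def2-TZVP//B3LYP-D3(BJ)/def2-SVP in the gas phase that comes to -44.3 kcal/mol. The closing entry is a reaction energy in electronic energy between the separate, relaxed molecules of the two sides at ωB97X-D/def2-TZVP//B3LYP-D3(BJ)/def2-SVP in the gas phase that comes to -41.9 kcal/mol.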